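I start with the drawing: `COC[C:3]1=[CH:9][CH:2]=[CH:1][C@H:7]1[SiH3:5]>>COC[C@:3]1([SiH3:5])[CH:9]=[CH:2][CH:1]=[CH:7]1`. The ring has five atoms, all carbon. On the left, the silyl group sits on C7, which also carries a hydrogen. C3, the ring neighbour of C7, carries the methoxymethyl group. On the right, C3 carries both groups and C7 carries only its hydrogen. I can now name the changes. Si5-C3 forms. Si5-C7 breaks. C3-C9 drops to a single bond, and so does C2-C1. C7-C1 rises to a double bond, and so does C9-C2.

As drawn, from left to right, this step is a [1,5]-sigmatropic shift of a silyl group around a cyclopentadiene ring.

Three questions are open. How high is the barrier? Where does it stand in each kind of energy? From which point do I count it?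

I fix my ground before any energy: the level is ωB97M-V/def2-TZVP//B3LYP-D3(BJ)/def2-SVP in the gas phase, the energies are given in electronic energy and a barrier is counted from the reactant at its lowest located minimum, unless something else is named. On that ground, the calculation puts the saddle point at a 12.1 kcal/mol barrier in electronic energy above the reactant at its lowest located minimum at ωB97M-V/def2-TZVP//B3LYP-D3(BJ)/def2-SVP in the gas phase.

Now I go through the kinds of energy, one at a time. Zero-point energy comes next, and I write down an 11.6 kcal/mol barrier in electronic energy with zero-point energy above the reactant at its lowest located minimum at ωB97M-V/def2-TZVP//B3LYP-D3(BJ)/def2-SVP in the gas phase. Enthalpy is the following kind, with an 11.3 kcal/mol barrier in enthalpy above the reactant at its lowest located minimum at ωB97M-V/def2-TZVP//B3LYP-D3(BJ)/def2-SVP in the gas phase. Then free energy, where I have a 12.2 kcal/mol barrier in free energy (harmonic, 1 atm) above the reactant at its lowest located minimum at ωB97M-V/def2-TZVP//B3LYP-D3(BJ)/def2-SVP in the gas phase.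

The low modes need a word. In Grimme's treatment, each vibration's entropy lies between that of a harmonic oscillator and that of a free rotor, the softer the vibration the closer to the rotor, while zero-point energy and enthalpy stay harmonic. With that treatment I note a 12.1 kcal/mol barrier in free energy (low modes after Grimme, 1 atm) above the reactant at its lowest located minimum at ωB97M-V/def2-TZVP//B3LYP-D3(BJ)/def2-SVP in the gas phase.

The standard state is the last thing on my list. Its harmonic entry is a 12.2 kcal/mol barrier in free energy (harmonic, 1 M) above the reactant at its lowest located minimum at ωB97M-V/def2-TZVP//B3LYP-D3(BJ)/def2-SVP in the gas phase. Its entry with the softened low modes is a 12.1 kcal/mol barrier in free energy (low modes after Grimme, 1 M) above the reactant at its lowest located minimum at ωB97M-V/def2-TZVP//B3LYP-D3(BJ)/def2-SVP in the gas phase.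

Now the starting point. Until now I have counted from the reactant at its lowest located minimum. The reactant end of the path is a starting point of its own. From that end I take an 11.8 kcal/mol barrier in electronic energy above the minimum at the reactant end of the path at ωB97M-V/def2-TZVP//B3LYP-D3(BJ)/def2-SVP in the gas phase.

Where does the step lead? The step has a 1.7 kcal/mol reaction energy in electronic energy between the minima at the two ends of the path at B3LYP-D3(BJ)/def2-SVP in the gas phase. It also has a 1.8 kcal/mol reaction energy in electronic energy between the minima at the two ends of the path at ωB97M-V/def2-TZVP//B3LYP-D3(BJ)/def2-SVP in the gas phase.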